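`O=C[CH:8]1[CH2:9][CH2:6][CH2:4]1`

A formyl group sits on C8, and C8 is the one ring carbon that bears a substituent; C9, C6 and C4 are methylene carbons, each with two hydrogens. The step as drawn is `O=C[CH:8]1[CH2:9][CH2:6][CH2:4]1>>[CH2:6]=[CH2:9].O=C[CH:8]=[CH2:4]`. What changes in this step is this: two carbon-carbon bonds break and two carbon-carbon single bonds become double bonds; the class of this step holds steps that start from one molecule, taken from two public data sets and computed anew, that share one pattern of such changes with it. Membership goes by the changing bonds and by which of them share an atom, not by what else the molecule bears; the largest member has 10 non-hydrogen atoms.

What is the reactant? It is cyclobutanecarbaldehyde, `O=C[CH:8]1[CH2:9][CH2:6][CH2:4]1`, a saturated ring of four carbons in which C8 is bonded to C9 and C4, and C6 links C9 to C4.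

Which bonds change? C8-C9 breaks and C6-C4 breaks, and these two ring bonds share no atom. The other two ring bonds are the ones whose order changes: C8-C4 rises to a double bond, and C9-C6 rises to a double bond. At the saddle point the reacting atoms, C8, C9, C6 and C4, form a ring of four atoms.

What is new in the products? C6 and C9 make up ethene, `[CH2:6]=[CH2:9]`, each of them now a methylene end of the new double bond. C8 and C4 make up acrolein, `O=C[CH:8]=[CH2:4]`, where C8 now bears the formyl group, one hydrogen and the double bond to C4, and C4 is a methylene end.

One level throughout, B3LYP-D3(BJ)/def2-SVP, geometries and harmonic frequencies included; 298.15 K, an ideal gas at 1 atm; in this class one molecule passes through the saddle point; each barrier is taken from the minimum at the reactant end of the path. The Gibbs free energy of activation is the electronic barrier plus the changes in zero-point energy and thermal enthalpy, plus the entropy term, which is minus the temperature times the change in entropy. This step's barrier goes from 75.6 kcal/mol in electronic energy to 73.4 kcal/mol in free energy: by -2.2 kcal/mol. The class is counted over 63 steps: their median correction is -3.3 kcal/mol, and four in five of them fall between -5.0 kcal/mol and -1.7 kcal/mol; the step told here lies inside that range. Taking 3.3 kcal/mol off the electronic barrier of each of these steps gave the one in free energy to within 1.7 kcal/mol in at least four cases in five: the margin to keep. The rule's answer for this step is 72.3 kcal/mol, the calculated barrier 73.4 kcal/mol; they part by 1.1 kcal/mol: inside the margin.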